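How high is the barrier of the step `CC(C)C[S@@:7](=[O:2])[S:1][CH:8]1CCCC1>>CC(C)C[S:7][OH:2].C1CC[C:8](=[S:1])C1`, and on what does that height depend?

Start with the left-hand side as drawn. S7 carries an isobutyl group, the oxygen O2 and the sulfur S1. S1 sits on C8, a carbon of the cyclopentane ring, and C8 bears H8. On the right stand two products: a sulfenic acid that holds S7, O2 and H8, and a thiocarbonyl compound in which C8 bears S1. The drawing fixes the bond changes: H8-O2 forms, H8-C8 breaks and S1-S7 breaks; C8-S1 rises to a double bond and S7-O2 drops to a single bond.

As drawn, from left to right, this step is a syn elimination of a thiosulfinate over five centres, giving a thiocarbonyl compound and a sulfenic acid.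

The atoms O2, S7, S1, C8 and H8 make up the ring of five atoms at the transition state.

The forecaster reasoned that the sulfur-sulfur bond is weaker than a carbon-sulfur bond. Its scission should therefore be cheaper than in a sulfoxide elimination, and the barrier should lie somewhat below that of a typical case of that kind. The forecaster judged the new carbon-sulfur pi bond too weak to repay the lost sulfur-sulfur and carbon-hydrogen bonds. The forecaster mistakenly thought the oxygen-hydrogen bond of the sulfenic acid strong, though it is unusually weak for an oxygen-hydrogen bond. On balance the step would be uphill in electronic energy.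

The setting, unless another is named: electronic energy, ωB97M-V/def2-TZVP//B3LYP-D3(BJ)/def2-SVP, the gas phase, with a barrier measured from the reactant at its lowest located minimum.

For the saddle point, the calculation finds a 28.7 kcal/mol barrier at ωB97M-V/def2-TZVP//B3LYP-D3(BJ)/def2-SVP in the gas phase, in electronic energy, above the reactant at its lowest located minimum.

The blind forecast of 29.0 kcal/mol for the barrier in electronic energy above the reactant at its lowest located minimum at ωB97M-V/def2-TZVP//B3LYP-D3(BJ)/def2-SVP in the gas phase proved 0.3 kcal/mol too high, which counts as a hit.

The end of the path offers a second starting point, and from it the same saddle point carries a 27.7 kcal/mol barrier at ωB97M-V/def2-TZVP//B3LYP-D3(BJ)/def2-SVP in the gas phase, in electronic energy, above the minimum at the reactant end of the path.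

The next question is the level of theory. Keeping the structures of the saddle point and of the minima on both sides as B3LYP-D3(BJ)/def2-SVP gave them, the barrier in electronic energy above the reactant at its lowest located minimum in the gas phase is 16.4 kcal/mol at B3LYP-D3(BJ)/def2-SVP, 24.5 kcal/mol at B3LYP-D3(BJ)/def2-TZVP, 25.0 kcal/mol at PBE0-D3(BJ)/def2-TZVP, 28.2 kcal/mol at ωB97X-D/def2-TZVP and 28.7 kcal/mol at ωB97M-V/def2-TZVP. Each of these can also be read as a shift. With B3LYP-D3(BJ)/def2-SVP as the reference, B3LYP-D3(BJ)/def2-TZVP//B3LYP-D3(BJ)/def2-SVP gives a barrier, counted from the reactant at its lowest located minimum, that is 8.1 kcal/mol higher, in electronic energy in the gas phase. Likewise, with B3LYP-D3(BJ)/def2-SVP as the reference, PBE0-D3(BJ)/def2-TZVP//B3LYP-D3(BJ)/def2-SVP gives a barrier, counted from the reactant at its lowest located minimum, that is 8.6 kcal/mol higher, in electronic energy in the gas phase. Finally, with B3LYP-D3(BJ)/def2-SVP as the reference, ωB97X-D/def2-TZVP//B3LYP-D3(BJ)/def2-SVP gives a barrier, counted from the reactant at its lowest located minimum, that is 11.8 kcal/mol higher, in electronic energy in the gas phase.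

Where does the step lead? The step has a reaction energy of 8.3 kcal/mol at ωB97M-V/def2-TZVP//B3LYP-D3(BJ)/def2-SVP in the gas phase, in electronic energy, between the minima at the two ends of the path. The calculation also gives a reaction energy of -0.3 kcal/mol at B3LYP-D3(BJ)/def2-SVP in the gas phase, in electronic energy, between the minima at the two ends of the path. The products show a reaction energy of 15.3 kcal/mol at ωB97M-V/def2-TZVP//B3LYP-D3(BJ)/def2-SVP in the gas phase, in electronic energy, between the separate, relaxed molecules of the two sides.

The blind forecast of 8.0 kcal/mol for the reaction energy in electronic energy between the separate, relaxed molecules of the two sides at ωB97M-V/def2-TZVP//B3LYP-D3(BJ)/def2-SVP in the gas phase proved 7.3 kcal/mol too low.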